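Notes to self on one step, drawing first: `[cH:10]1[cH:5][n:3][n:11][cH:2][n:9]1.CS/[CH:7]=[CH:6]/C>>CS[C@@H:7]1[C@H:2]2[N:11]=[N:3][C@H:5]([CH:10]=[N:9]2)[C@H:6]1C`.

The forecaster thought that the ring nitrogens would make the six-membered ring the electron-poor side of this encounter. The step drawn here, read from left to right, is a Diels-Alder reaction of an azine with an alkene. Partner A is `[cH:10]1[cH:5][n:3][n:11][cH:2][n:9]1`, which bears C2, N3, C5, N9, C10 and N11, and partner B is `C/[CH:6]=[CH:7]/SC`, which bears C6 and C7. Reading the drawing: partner A is a six-membered ring with three nitrogens, and C2 and C5 stand opposite each other in it. Two bonds form, C5-C6 and C2-C7, so C6 and C7 become a two-carbon bridge between C2 and C5. C6-C7 drops to a single bond. N3-N11 rises to a double bond, and so does C10-N9.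

The forecaster reasoned that the methylthio group on C7 would donate its lone pair into the double bond. That should make C6 the nucleophilic end and C7 the end that carries positive charge. It argued that C2, between two nitrogens, should be the most electron-poor ring carbon, and that C5, next to one nitrogen, should be less so. The forecaster concluded that the pairing of C6 with C5 and of C7 with C2 would set the two biases partly against each other. It expected C5-C6 to be somewhat shorter than C2-C7 at the transition state because the contact of the nucleophilic end with the ring should drive the charge transfer. Bonding at C7 should wait, since that end would be the cationic site. On the energy, the forecaster argued that a sulfide would be a weaker donor than an amine. It also reasoned that the ring would have to give up its stabilisation on the way to the adduct. The forecaster reasoned that both forming bonds would still be long at the transition state, and that this would make the transition state central.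

Now the calculation. The optimised saddle point has a C5-C6 distance of 2.10 Å at the transition state. The forecast of 2.15 Å for C5-C6 came out 0.05 Å too long, which counts as a hit. The second new bond comes with a C2-C7 distance of 2.17 Å. The forecast of 2.35 Å for C2-C7 came out 0.18 Å too long. C2-C7 at the transition state, 2.17 Å, is longer than C5-C6, 2.10 Å. For comparison, the path ends at a C5-C6 distance of 1.57 Å at the product end of the path and a C2-C7 distance of 1.56 Å.

Next, how far the bonding has gone. The charges are IAO charges and the bond orders are of Wiberg's kind, in the IAO basis, at B3LYP-D3(BJ)/def2-SVP. The saddle point carries a C5-C6 bond order of 0.43 at the transition state and a C2-C7 bond order of 0.38. In the old alkene unit there is a C6-C7 bond order of 1.40, and the ring carries an N3-N11 bond order of 1.63 and a C10-N9 bond order of 1.62. C5-C6 stands at 47% of its change in bond order, and C2-C7 stands at 40% of its change in bond order. The two forming bonds have made 43% of their change in bond order on average. The blind forecast that the transition state would be central holds: the transition state is central. Along the path the bonds change in one stage.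

Now the energies. Energies are given in electronic energy at ωB97M-V/def2-TZVP//B3LYP-D3(BJ)/def2-SVP in the gas phase and a barrier is counted from the complex of the two partners, unless something else is named. For the two partners at the saddle point, the 24.9 kcal/mol of electronic energy to distort partner A, the 18.0 kcal/mol of electronic energy to distort partner B and the electronic interaction energy of -23.7 kcal/mol between them add up to the barrier of 19.2 kcal/mol in electronic energy above the separated molecules at B3LYP-D3(BJ)/def2-SVP in the gas phase. The electronic distortion energy of partner A at B3LYP-D3(BJ)/def2-SVP in the gas phase, 24.9 kcal/mol, is larger than that of partner B, 18.0 kcal/mol. The same saddle point comes with a 27.3 kcal/mol barrier at B3LYP-D3(BJ)/def2-SVP in the gas phase, in electronic energy, above the complex of the two partners. One caution: in a basis of this size each partner borrows the other's basis functions once the two are close, which lowers the complex and the transition state by a few kcal/mol against the separated molecules (basis-set superposition). Between the two ends of the path the calculation has a -11.1 kcal/mol reaction energy at ωB97M-V/def2-TZVP//B3LYP-D3(BJ)/def2-SVP in the gas phase, in electronic energy, between the minima at the two ends of the path. The last figure for the climb is a 29.5 kcal/mol barrier at ωB97M-V/def2-TZVP//B3LYP-D3(BJ)/def2-SVP in the gas phase, in electronic energy, above the complex of the two partners. The blind forecast of 22.0 kcal/mol for the barrier in electronic energy above the complex of the two partners at ωB97M-V/def2-TZVP//B3LYP-D3(BJ)/def2-SVP in the gas phase came out 7.5 kcal/mol too low.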